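`CN(C)C(=O)[C@:6]12[CH:8]=[CH:1][C@H:11]([CH2:4][CH2:5]1)[C:3](C#N)=[C:10]2C#N`

What exactly is "the barrier" of this step, when one saddle point can be quoted as several numbers?

Take the atoms that react, and read what sits on them. C6 is a bridgehead that bears the dimethylamide group, and C11, the other bridgehead, bears one hydrogen. C10 stands next to C6 and C3 stands next to C11; each of these two carries a cyano group, and a double bond joins them. C8 and C1 form another bridge with a double bond. C4 and C5 form a saturated bridge, with C5 on C6 and C4 on C11.

The step as drawn is `CN(C)C(=O)[C@:6]12[CH:8]=[CH:1][C@H:11]([CH2:4][CH2:5]1)[C:3](C#N)=[C:10]2C#N>>CN(C)C(=O)[c:6]1[cH:8][cH:1][cH:11][c:3](C#N)[c:10]1C#N.[CH2:4]=[CH2:5]`.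

As drawn, from left to right, this step is a retro-Diels-Alder loss of an alkene from a bicyclooctadiene to an arene.

The two bonds that break are C6-C5 and C11-C4, and C4-C5 rises to a double bond. The carbons C6, C8, C1, C11, C3 and C10 end up as the new ring.

From these structures one would expect two things. The forecaster reasoned that the new benzene ring should make the step strongly downhill. It thought that conjugation of the two cyano groups and the amide with that ring would help the product. The forecaster reasoned that two bonds must stretch at once and that the new ring would be only partly formed at the saddle point. It thought that a product-like saddle point would pull the barrier down, and it expected the cyano groups and the amide to trim it a little.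

Now we need a convention. Barriers are counted from the reactant at its lowest located minimum; unless something else is named they are given in electronic energy, in the gas phase, at ωB97M-V/def2-TZVP//B3LYP-D3(BJ)/def2-SVP.

The bare figure is our starting rung: the calculation gives a barrier in electronic energy above the reactant at its lowest located minimum at ωB97M-V/def2-TZVP//B3LYP-D3(BJ)/def2-SVP in the gas phase that comes to 36.2 kcal/mol. On the height of this climb, the blind forecast of 34.0 kcal/mol for the barrier in electronic energy above the reactant at its lowest located minimum at ωB97M-V/def2-TZVP//B3LYP-D3(BJ)/def2-SVP in the gas phase lies 2.2 kcal/mol under the calculated value.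

Now walk up the ladder of energies. Next stands a barrier in electronic energy with zero-point energy above the reactant at its lowest located minimum at ωB97M-V/def2-TZVP//B3LYP-D3(BJ)/def2-SVP in the gas phase that comes to 33.3 kcal/mol. Then comes a barrier in enthalpy above the reactant at its lowest located minimum at ωB97M-V/def2-TZVP//B3LYP-D3(BJ)/def2-SVP in the gas phase that comes to 33.8 kcal/mol. The ladder reaches a barrier in free energy (harmonic, 1 atm) above the reactant at its lowest located minimum at ωB97M-V/def2-TZVP//B3LYP-D3(BJ)/def2-SVP in the gas phase that comes to 32.6 kcal/mol. Seen as a shift, going from electronic energy to free energy (harmonic, 1 atm) at B3LYP-D3(BJ)/def2-SVP in the gas phase lowers the barrier, counted from the reactant at its lowest located minimum, by 3.5 kcal/mol. The treatment of low modes brings a barrier in free energy (low modes after Grimme, 1 atm) above the reactant at its lowest located minimum at ωB97M-V/def2-TZVP//B3LYP-D3(BJ)/def2-SVP in the gas phase that comes to 32.8 kcal/mol.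

A standard state says at which pressure or concentration every species is counted when a free energy is quoted. The last rung carries a barrier in free energy (low modes after Grimme, 1 M) above the reactant at its lowest located minimum at ωB97M-V/def2-TZVP//B3LYP-D3(BJ)/def2-SVP in the gas phase that comes to 32.8 kcal/mol.

Where does the count begin? The drawn reactant is one molecule, and the path has a minimum of its own at its reactant end. Counted from there, the calculation has a barrier in electronic energy above the minimum at the reactant end of the path at ωB97M-V/def2-TZVP//B3LYP-D3(BJ)/def2-SVP in the gas phase that comes to 36.2 kcal/mol.

Where does the step lead?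

The step has a reaction energy of -3.8 kcal/mol in electronic energy between the minima at the two ends of the path at B3LYP-D3(BJ)/def2-SVP in the gas phase.

It also shows a reaction energy of 1.1 kcal/mol in electronic energy between the minima at the two ends of the path at ωB97M-V/def2-TZVP//B3LYP-D3(BJ)/def2-SVP in the gas phase.

The calculation finds a reaction energy of 5.7 kcal/mol in electronic energy between the separate, relaxed molecules of the two sides at ωB97M-V/def2-TZVP//B3LYP-D3(BJ)/def2-SVP in the gas phase.

The blind forecast of -33.0 kcal/mol for the reaction energy in electronic energy between the separate, relaxed molecules of the two sides at ωB97M-V/def2-TZVP//B3LYP-D3(BJ)/def2-SVP in the gas phase lies 38.7 kcal/mol under the calculated value.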